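`CC/[CH:2]=[N+:7](/C)[O-:5].C1CC1[C:1]#[CH:3]>>CC[C@H:2]1[N:7](C)[O:5][C:1](C2CC2)=[CH:3]1`

`CC/[CH:2]=[N+:7](/C)[O-:5].CCO[C:1]#[CH:3]>>CCO[C:1]1=[CH:3][C@H:2](CC)[N:7](C)[O:5]1`

Each of the two reactions drawn here, read from left to right, is a 1,3-dipolar cycloaddition of a nitrone to an alkyne.

Both reactions start from one nitrone: C2 carries an ethyl group and a hydrogen and is double-bonded to N7, while N7 carries a methyl group and O5, with a positive formal charge on N7 and a negative one on O5. The partner in each reaction is a terminal alkyne, with a hydrogen on C3 and a triple bond between C3 and C1. In both, two new bonds form, C2-C3 and O5-C1, and no bond breaks outright. C2-N7 drops to a single bond, and C3-C1 drops to a double bond. The one group that is changed is the substituent on C1. In the cyclopropyl member it is a three-membered carbon ring joined to C1 through one of its ring carbons; in the ethoxy member it is an ethyl group joined to C1 through an oxygen atom. C1 is itself a reacting atom, one that gains a bond. Each product is a neutral five-membered ring of O5, C1, C3, C2 and N7, with the ethyl group on C2, now a stereocentre, and the methyl group on N7.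

The level B3LYP-D3(BJ)/def2-SVP and the gas phase apply to every barrier here; the two barriers have the same kind of zero: the separated molecules; no lower barrier is named where the two lie within 1.0 kcal/mol; both kinds of energy rest on the geometries computed at B3LYP-D3(BJ)/def2-SVP, and the harmonic frequencies are computed there too; a free energy here means 298.15 K and an ideal gas at 1 atm for every molecule; from two separated molecules a barrier in free energy also counts the free motion that is lost when the two move as one at the saddle point, which the electronic energy leaves out.

In electronic energy the barrier is 9.4 kcal/mol for the cyclopropyl member and 6.3 kcal/mol for the ethoxy member; between the two lies a gap of 3.1 kcal/mol, the ethoxy member being the lower.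

The barriers in free energy are 22.1 kcal/mol for the cyclopropyl member and 19.6 kcal/mol for the ethoxy member; the ethoxy member's is the lower by 2.5 kcal/mol.

The barriers move by +12.7 kcal/mol for the cyclopropyl member and by +13.3 kcal/mol for the ethoxy member between electronic energy and free energy; with its sign, as the ethoxy member's barrier less the cyclopropyl member's, the gap reads -3.1 kcal/mol and then -2.5 kcal/mol: a move of 0.6 kcal/mol.

Over 332 counted pairs, made of 337 reactions of this class, the median size of a barrier's move is 13.5 kcal/mol, that of a gap's move 0.4 kcal/mol; 0.9 kcal/mol or less is the move of eight gaps in ten; of the 222 pairs whose gap is called in electronic energy, the order in free energy is the same in 196, the reverse in none and too close to call in 26; the count takes in this pair too.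

With a further pair of the class in view, carry the gap over from electronic energy to free energy unchanged and allow 0.9 kcal/mol, which covers eight cases of ten; a barrier by itself moves by 13.5 kcal/mol in the median, at least twice as far as a gap (0.4 kcal/mol); what is counted is what the change of the kind of energy does to a pair's gap, not the error of the harmonic treatment.

Here the gap moves by 0.6 kcal/mol, which is within the allowance of 0.9 kcal/mol; and the order stands: the lower barrier is the ethoxy member's in electronic energy and in free energy.

How often such an estimate holds was counted on some computed cases of the class; for further cases it may hold less often.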